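Which groups sit at the reacting atoms? In `Cl[C:9]#[N+:3][O-:2]` a chlorine sits on C9, and in `CN(C)[C:5]#[N:6]` a dimethylamino group sits on C5. The product as drawn is `CN(C)[c:5]1[o:2][n:3][c:9](Cl)[n:6]1`.

The step drawn here, read from left to right, is a 1,3-dipolar cycloaddition of a nitrile oxide to a nitrile.

What is each molecule? The chlorinated reactant is chloronitrile oxide, with a triple bond C9-N3, a formal plus charge on N3 and a formal minus charge on O2. The other reactant is dimethylcyanamide, whose cyano group is the triple bond N6-C5. The product is a neutral oxadiazole, a single five-membered ring with the atoms O2, N3, C9, N6 and C5 in turn.

Which bonds are new? C9-N6 forms and O2-C5 forms, and these two close the ring.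

What is gone? The triple bonds are gone: C9-N3 and N6-C5 stand as ring bonds on the product side, and the formal charges on N3 and O2 are absent there.

One set of geometries, optimised at B3LYP-D3(BJ)/def2-SVP, serves both levels; the energies are electronic, in the gas phase; a reaction energy is the difference between the separate, relaxed molecules of the two sides.

From M06-2X/def2-TZVP to ωB97M-V/def2-TZVP this step's reaction energy goes from -74.7 kcal/mol to -79.1 kcal/mol, a shift of -4.4 kcal/mol.

Over 66 counted steps of this class, shifts run from -4.5 kcal/mol to -2.7 kcal/mol in eight cases of ten, with a median of -3.9 kcal/mol; among those counted, this step lies inside that span.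

For a further step in this class, the estimate of the reaction energy at ωB97M-V/def2-TZVP is the value at M06-2X/def2-TZVP less 3.9 kcal/mol, usually to within 1.2 kcal/mol, that span's farthest reach from its median; the margin tells how well the one level can stand in for the other in this class, not how accurate either is.

Worked on this step, -74.7 kcal/mol less 3.9 kcal/mol makes -78.6 kcal/mol; the value computed at ωB97M-V/def2-TZVP is -79.1 kcal/mol; the two values lie 0.5 kcal/mol apart, inside the margin.

How often such an estimate holds was counted on some computed cases of the class; for further cases it may hold less often.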